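`CCC(=O)c1ccc(-[c:7]2[n:8][n:6][n:3](C)[n:2]2)cc1`

Take the ring on the left of the drawing and go round it with me. You have five atoms, C7, N8, N6, N3 and N2: one carbon and four nitrogens, and the ring closes from N2 back to C7. C7 carries a benzene ring, and at the para position of that benzene ring sits a ketone, with an ethyl group on its carbonyl carbon. N3 carries a methyl group. N8, N6 and N2 carry no substituent at all. So the two substituted ring atoms, C7 and N3, are separated on one side by N2 alone and on the other by the pair N8 and N6. Keep that pair in view.

Here is the step as drawn, with the atoms labelled: `CCC(=O)c1ccc(-[c:7]2[n:8][n:6][n:3](C)[n:2]2)cc1>>CCC(=O)c1ccc([C:7]#[N+:2][N-:3]C)cc1.[N:8]#[N:6]`. What do you call it? As drawn, from left to right, this step is a loss of dinitrogen from a 2,5-disubstituted tetrazole to a nitrile imine.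

Now read the right-hand side with me. N8 and N6 have left as a molecule of dinitrogen, joined to each other by a triple bond and to nothing else. What remains is an open chain: the aryl carbon C7, then N2, then N3 with its methyl group. C7 and N2 are drawn with a triple bond, N2 bears a formal plus charge and N3 a formal minus charge. The ketone, the ethyl group and the benzene ring are drawn the same on both sides. Two bonds must break for this: C7-N8 and N3-N6. Each of them ties the leaving pair to the rest of the molecule.

You need two conventions for the numbers to come. Unless something else is named, an energy here is an electronic energy at B3LYP-D3(BJ)/def2-SVP in the gas phase, and a barrier is counted from the minimum at the reactant end of the path. Bond orders are Wiberg bond orders in the IAO basis. Along the path the bonds change in one stage.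

Put your eye on C7-N8 and N3-N6, the two bonds that must go. At 26% of the stretch of the path in which the bonds change the electronic energy at B3LYP-D3(BJ)/def2-SVP in the gas phase is 30.0 kcal/mol above the minimum at the reactant end of the path, with C7-N8 at 1.41 Å (bond order 1.12), N3-N6 at 1.86 Å (0.69).

Where does the transition state lie? The transition state comes at 56% of the stretch of the path in which the bonds change. How far have the two breaking bonds come there? The two breaking bonds have made 70% of their change in bond order at the transition state, on average: by that measure (under 40% early, over 60% late) it is late; where it lies on the way, in per cent of the stretch, is another measure. And how high is it? You are looking at a 43.9 kcal/mol barrier in electronic energy above the minimum at the reactant end of the path at B3LYP-D3(BJ)/def2-SVP in the gas phase. Right beside that stands a 52.2 kcal/mol barrier in electronic energy above the minimum at the reactant end of the path at ωB97M-V/def2-TZVP//B3LYP-D3(BJ)/def2-SVP in the gas phase.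

Now turn to C7-N8 and N3-N6 once more. At 100% of the stretch of the path in which the bonds change the electronic energy at B3LYP-D3(BJ)/def2-SVP in the gas phase is 31.4 kcal/mol above the minimum at the reactant end of the path, with C7-N8 at 2.46 Å (bond order 0.07), N3-N6 at 2.58 Å (0.07). Mind you, the point at 100% of that stretch is not the path's end: its energy stands 6.5 kcal/mol above the minimum at the product end of the path. For the whole step the calculation finds a 24.9 kcal/mol reaction energy in electronic energy between the minima at the two ends of the path at B3LYP-D3(BJ)/def2-SVP in the gas phase.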